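In `CC[C:6](C)=[C:1]=O.CC[C:8](C)=[C:9]=O>>CC[C@@:6]1(C)[C:1](=O)[C@@:8](C)(CC)[C:9]1=O`, C6-C9 forms and C1-C8 forms, while C6-C1 drops to a single bond and C8-C9 drops to a single bond.

The step drawn here, read from left to right, is a [2+2] cycloaddition of two ketenes to a cyclobutane-1,3-dione.

Both reactants are the same compound, `CCC(C)=C=O`, written twice with different labels. In one copy, `CC[C:6](C)=[C:1]=O`, C6 carries a methyl group and an ethyl group and is doubly bonded to C1, and C1 is doubly bonded to an oxygen atom. In the other copy, `CC[C:8](C)=[C:9]=O`, C8 carries a methyl group and an ethyl group and is doubly bonded to C9, and C9 is doubly bonded to the second oxygen atom. Neither C6 nor C8 bears a hydrogen atom, and C1 and C9 bear no substituent at all: each has only its two doubly bonded neighbours.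

The pairing of the atoms is crosswise. Each new bond joins the alkyl-bearing carbon of one molecule to the carbonyl carbon of the other, C6 to C9 and C8 to C1. The labels show no new bond between C6 and C8, and none between C1 and C9. The methyl and ethyl groups and both oxygen atoms stay attached where they were.

What is new in `CC[C@:6]1(C)[C:9](=O)[C@:8](C)(CC)[C:1]1=O` is a four-membered carbon ring, running C6, C1, C8, C9 and back to C6. C1 and C9 are now ring carbonyl carbons facing each other across the ring. C6 and C8 are now quaternary ring carbons, and the drawing specifies the configuration at each.

Gas phase, electronic energies, barriers from the separated molecules; the geometries come from B3LYP-D3(BJ)/def2-SVP.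

This step's barrier reads 23.4 kcal/mol at B3LYP/def2-SVP and 14.5 kcal/mol at B3LYP-D3(BJ)/def2-SVP, a move by -8.9 kcal/mol.

The 99 steps of its class computed alike show -6.1 kcal/mol in the median for that change, eight of ten between -8.0 kcal/mol and -4.8 kcal/mol: this step lies under the lower end of that span.

For a next step of this class computed alike: add the class's median to the barrier at B3LYP/def2-SVP and allow for 1.9 kcal/mol: so near the sum came to the barrier at B3LYP-D3(BJ)/def2-SVP in eight of ten or more of these steps.

On this step itself 23.4 kcal/mol with the median added gives 17.3 kcal/mol, 2.8 kcal/mol from the 14.5 kcal/mol at B3LYP-D3(BJ)/def2-SVP: outside that allowance.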